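Begin with what the forecaster could see: two drawn structures and the list of bonds that change. It saw no energy, no bond length and no orbital from the calculation. The reaction as drawn is `COc1cccc(/[C:8](C)=[S+:6]/[O-:5])c1.FC(F)(F)[C:3]#[CH:9]>>COc1cccc([C@@:8]2(C)[S:6][O:5][CH:9]=[C:3]2C(F)(F)F)c1`. The step drawn here, read from left to right, is a 1,3-dipolar cycloaddition of a sulfine (a thiocarbonyl oxide) to an alkyne. Partner A is `COc1cccc(/[C:8](C)=[S+:6]/[O-:5])c1`, which bears O5, S6 and C8, and partner B is `[CH:9]#[C:3]C(F)(F)F`, which bears C3 and C9.

Reading the drawing like any bench chemist, C8 carries a methyl group and an aryl ring with a methoxy group, and it is doubly bonded to S6. S6 bears the positive charge and is joined to O5, which bears the negative one. In partner B, C3 carries the trifluoromethyl group and C9 carries a hydrogen. In the product C8-C3 and O5-C9 are new bonds, and a ring of five atoms has closed: C8, S6, O5, C9 and C3. C8-S6 drops to a single bond, and the C3-C9 triple bond is drawn as a double bond.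

The forecaster thought, probably mistakenly, that C8 would be the nucleophilic end of partner A, helped by the methyl group and the aryl ring with its methoxy group; in a sulfine that end is normally the oxygen. It reasoned, probably also mistakenly, that the trifluoromethyl group would make C3 the electrophilic end of the alkyne; that group normally makes the far carbon, C9, the electrophilic one. The forecaster concluded that C8-C3 should be clearly shorter than O5-C9 at the transition state. The forecaster reasoned that a strongly exothermic step with a reactive partner should have an early transition state. The forecaster judged that alkynes should react somewhat less readily than alkenes. It reasoned that conjugation with the aryl ring should steady partner A and keep the barrier from being very small.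

Now the optimised structure, starting with the carbon-carbon contact. The saddle point has C8-C3 at 2.42 Å at the transition state. The forecast of 2.25 Å for C8-C3 is 0.17 Å shorter than the calculated value. The finished ring has C8-C3 at 1.53 Å at the product end of the path.

Over on the oxygen side, the saddle point has O5-C9 at 1.97 Å at the transition state. The forecast of 2.65 Å for O5-C9 is 0.68 Å longer than the calculated value. The guess that C8-C3 would be clearly shorter than O5-C9 at the transition state does not hold: O5-C9 is the shorter. The finished ring has O5-C9 at 1.34 Å at the product end of the path.

Charges are IAO charges and bond orders are Wiberg bond orders in the IAO basis, at B3LYP-D3(BJ)/def2-SVP. Among the bonds that the partners bring along, the calculation has C8-S6 with a bond order of 1.30 at the transition state, C3-C9 with a bond order of 2.45 and S6-O5 with a bond order of 1.11. For the two new bonds, the bond order of C8-C3 at the transition state, 0.24, is smaller than that of O5-C9, 0.38. C8-C3 stands at 24% of its change in bond order at the transition state, and O5-C9 stands at 33% of its change in bond order. The two forming bonds have made 29% of their change in bond order on average. The blind forecast that the transition state would be early holds: the saddle point is early.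

Now the electrons on the oxygen. The path starts with -0.81 e on O5 at the reactant end of the path and reaches -0.67 e on O5 at the transition state. At the other end of the dipole's framework, the path starts with -0.17 e on C8 at the reactant end of the path and reaches -0.08 e on C8 at the transition state. As for the frontier orbitals of the two partners, the gap from the HOMO of partner A to the LUMO of partner B at B3LYP-D3(BJ)/def2-SVP, 5.7 eV, is smaller than the gap from the HOMO of partner B to the LUMO of partner A at B3LYP-D3(BJ)/def2-SVP, 6.5 eV.

That leaves the energy of the step. Energies are given in electronic energy at ωB97M-V/def2-TZVP//B3LYP-D3(BJ)/def2-SVP in the gas phase, unless something else is named, and a barrier is counted from the complex of the two partners. Getting the partners into shape for the saddle point takes energy, and the electronic distortion energy of partner A at B3LYP-D3(BJ)/def2-SVP in the gas phase, 11.4 kcal/mol, and that of partner B, 12.2 kcal/mol, are about the same. Against that cost stands an electronic interaction energy of -17.4 kcal/mol between the two distorted partners at the transition state at B3LYP-D3(BJ)/def2-SVP in the gas phase. The path runs in one stage. The step as a whole has a reaction energy in electronic energy between the minima at the two ends of the path at ωB97M-V/def2-TZVP//B3LYP-D3(BJ)/def2-SVP in the gas phase that comes to -47.4 kcal/mol.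

Last comes the climb itself. With the saddle point and the minima on both sides kept as optimised at B3LYP-D3(BJ)/def2-SVP, the barrier in electronic energy above the complex of the two partners in the gas phase comes to 16.8 kcal/mol at B3LYP-D3(BJ)/def2-SVP, 19.9 kcal/mol at M06-2X/6-311+G(d,p), 19.0 kcal/mol at M06-2X/6-31G(d), 20.1 kcal/mol at ωB97X-D/def2-SVP and 23.7 kcal/mol at ωB97M-V/def2-TZVP. The blind forecast of 18.0 kcal/mol for the barrier in electronic energy above the complex of the two partners at ωB97M-V/def2-TZVP//B3LYP-D3(BJ)/def2-SVP in the gas phase lies 5.7 kcal/mol under the calculated value.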